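`CC(=O)[CH:9]=[N+:6]=[N-:3].C1COC([C:4]#[CH:7])O1`

Look at the drawing. C9 carries a hydrogen and an acetyl group, and it heads the diazo unit that runs through N6 to the terminal N3. In the other molecule, C4 bears a cyclic acetal, and C7 beside it is the alkyne end with its hydrogen. Here is the step as drawn: `CC(=O)[CH:9]=[N+:6]=[N-:3].C1COC([C:4]#[CH:7])O1>>CC(=O)[C@@H:9]1[N:6]=[N:3][CH:7]=[C:4]1C1OCCO1`. As drawn, from left to right, this step is a 1,3-dipolar cycloaddition of a diazo compound to an alkyne.

Which bonds must change? C9-C4 forms and N3-C7 forms, so a ring closes, and at the transition state the reacting atoms make a ring of five atoms. C9-N6 drops to a single bond, and C4-C7 ends as a double bond.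

What would you predict from the structures alone? The forecaster reasoned that the acetyl group should make the dipole a poorer donor, and that this should raise the barrier. It thought that the cyclic acetal would be only mildly withdrawing. The alkyne would then be an ordinary partner and would carry no strong activation.

And the energy of the whole step? The forecaster expected a downhill reaction. It reasoned that two new sigma bonds would replace one pi bond of the alkyne and the pi system of the diazo unit. It thought that losing the conjugation between the acetyl group and the dipole would cost a little. It judged that the ring would be the less stable tautomer.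

Turn now to the calculation: the level is ωB97M-V/def2-TZVP//B3LYP-D3(BJ)/def2-SVP in the gas phase, the energies are given in electronic energy and a barrier is counted from the complex of the two partners, unless something else is named. How high is the barrier? The calculation gives a 21.4 kcal/mol barrier in electronic energy above the complex of the two partners at ωB97M-V/def2-TZVP//B3LYP-D3(BJ)/def2-SVP in the gas phase. The blind forecast of 22.0 kcal/mol for the barrier in electronic energy above the complex of the two partners at ωB97M-V/def2-TZVP//B3LYP-D3(BJ)/def2-SVP in the gas phase came out 0.6 kcal/mol too high, which counts as a hit.

Does that number change with the kind of energy? Zero-point energy is the vibrational energy that a molecule keeps even at absolute zero. The next kind of energy carries that term, and you have a 21.4 kcal/mol barrier in electronic energy with zero-point energy above the complex of the two partners at ωB97M-V/def2-TZVP//B3LYP-D3(BJ)/def2-SVP in the gas phase. Next comes enthalpy, with a 20.4 kcal/mol barrier in enthalpy above the complex of the two partners at ωB97M-V/def2-TZVP//B3LYP-D3(BJ)/def2-SVP in the gas phase. The free energy comes to a 25.0 kcal/mol barrier in free energy (harmonic, 1 atm) above the complex of the two partners at ωB97M-V/def2-TZVP//B3LYP-D3(BJ)/def2-SVP in the gas phase. Switch the treatment of the low modes and you have a 23.5 kcal/mol barrier in free energy (low modes after Grimme, 1 atm) above the complex of the two partners at ωB97M-V/def2-TZVP//B3LYP-D3(BJ)/def2-SVP in the gas phase. Change the standard state and you arrive at a 25.0 kcal/mol barrier in free energy (harmonic, 1 M) above the complex of the two partners at ωB97M-V/def2-TZVP//B3LYP-D3(BJ)/def2-SVP in the gas phase. The same change on the Grimme treatment brings a 23.5 kcal/mol barrier in free energy (low modes after Grimme, 1 M) above the complex of the two partners at ωB97M-V/def2-TZVP//B3LYP-D3(BJ)/def2-SVP in the gas phase.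

What if you keep the structures and swap the method? Keeping the structures of the saddle point and of the minima on both sides as B3LYP-D3(BJ)/def2-SVP gave them, the barrier in electronic energy above the complex of the two partners in the gas phase is 20.9 kcal/mol at B3LYP-D3(BJ)/def2-SVP, 18.6 kcal/mol at B3LYP-D3(BJ)/6-31G(d), 20.0 kcal/mol at M06-2X/6-31G(d) and 21.4 kcal/mol at ωB97M-V/def2-TZVP. Take two of those changes one at a time. In electronic energy in the gas phase, the change from B3LYP-D3(BJ)/def2-SVP to B3LYP-D3(BJ)/6-31G(d)//B3LYP-D3(BJ)/def2-SVP lowers the barrier, counted from the complex of the two partners, by 2.3 kcal/mol. As for the other one, in electronic energy in the gas phase, the change from B3LYP-D3(BJ)/def2-SVP to M06-2X/6-31G(d)//B3LYP-D3(BJ)/def2-SVP moves the barrier, counted from the complex of the two partners, by 0.9 kcal/mol: the two values count as about the same.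

Where does the step lead? The path shows a -47.4 kcal/mol reaction energy in electronic energy between the minima at the two ends of the path at ωB97M-V/def2-TZVP//B3LYP-D3(BJ)/def2-SVP in the gas phase. The calculation also holds a -42.3 kcal/mol reaction energy in electronic energy between the minima at the two ends of the path at B3LYP-D3(BJ)/def2-SVP in the gas phase. The blind forecast of -45.0 kcal/mol for the reaction energy in electronic energy between the minima at the two ends of the path at ωB97M-V/def2-TZVP//B3LYP-D3(BJ)/def2-SVP in the gas phase came out 2.4 kcal/mol too high.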